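Bonds to sort out in `O=[C:1]=[CH:2]c1cccs1.C(c1cccs1)=[C:8]=[O:5]>>O=[C:1]1[C@@H:2](c2cccs2)/[C:8](=C/c2cccs2)[O:5]1`: C2-C8 forms, C1-O5 forms, C2-C1 drops to a single bond, C8-O5 drops to a single bond. No bond is broken outright, so every atom keeps the neighbours it started with and picks up new ones. Both new bonds form in the same step.

The two partners are the same molecule, `O=C=Cc1cccs1`, a ketene whose outer carbon carries a hydrogen and a thiophene ring. The labels matter here, because the two copies do different jobs. In one copy, C1 is the central carbon and C2 the outer carbon with the thiophene ring. That copy reacts across its carbon-carbon double bond, and the carbonyl group on C1 stays as drawn. In the other copy, C8 is the central carbon and O5 its oxygen. That copy reacts across its carbon-oxygen double bond, and the double bond from C8 to its outer carbon stays as drawn.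

Bookkeeping, atom by atom. C1 starts with two double bonds and ends with one double bond and two single bonds, the new one going to O5. C2 starts with a double bond to C1 and ends with four single bonds, the new one going to C8. C8 starts with two double bonds and ends with one double bond and two single bonds. O5 starts with one double bond and ends with two single bonds. Every valence comes out right.

Now walk the connections: C1 to C2, C2 to C8, C8 to O5, O5 back to C1. That walk closes a ring. The product, `O=[C:1]1[O:5]/[C:8](=C\c2cccs2)[C@@H:2]1c1cccs1`, is a four-membered lactone. As drawn, C1 is its carbonyl carbon and O5 its ring oxygen. C2 is a stereocentre with the hydrogen and one thiophene ring on it, and C8 holds the double bond that leads out of the ring to the carbon with the other thiophene ring.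

How high is the saddle point on the way to this lactone?

Energies are electronic, at B3LYP-D3(BJ)/def2-SVP; the barrier is counted from the complex of the two partners; each number in a solvent rests on single points at the gas-phase geometries and is set against the gas phase; 0.5 kcal/mol or less counts as about the same. The calculation gives this step a barrier of 22.2 kcal/mol in the gas phase.

Acetonitrile lowers the barrier by 7.2 kcal/mol in the conductor-like model and lowers it by 7.1 kcal/mol in SMD.

Toluene lowers the barrier by 3.6 kcal/mol in the conductor-like model and lowers it by 3.4 kcal/mol in SMD.

Of the two solvents in the conductor-like model, acetonitrile gives the lower barrier, by 3.6 kcal/mol.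

By charge is meant the IAO charge.

The labelled atoms are, as drawn, C1 and C2 of one ketene and C8 and O5 of the other, and the bonds that change at them are C2-C8 and C1-O5, which form, and C2-C1 and C8-O5, which each drop to a single bond.

Signs aside, the labelled atoms bear about as much charge at the transition state as at the reactant end of the path.

Take 100 steps computed alike whose labelled atoms bear about as much charge, signs aside, at the transition state: acetonitrile in the conductor-like model lowers the barrier in 51 of them, leaves it about the same in 33 and raises it in 16; this step is among the 51 with the lower barrier; in SMD acetonitrile lowers this step's barrier.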